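Look first at what is drawn, and you will see two reactants that share every atom but one group. The hydroxy member is `N#[C:6][CH2:4]/[C:2](N)=[N:7]/O` and the hydrogen member is `[H]/[N:7]=[C:2](\N)[CH2:4][C:6]#N`. In each, C2 carries an amino group, a double bond to N7 and a single bond to the methylene carbon C4. C4 in turn carries the cyano carbon C6. Where does the varied group sit? Directly on N7, an atom that takes on a new bond in this step.

What has to happen? The cyano carbon moves across: N7-C6 forms, and C4-C6 breaks. C2-N7 drops to a single bond, and C4-C2 rises to a double bond. The reacting atoms C2, C4, C6 and N7 form a ring of four atoms at the transition state. The products are `C=C(N)N(O)C#N` and `C=C(N)NC#N`.

Before any number, what would you say from the structures alone? The forecaster pictured N7 as the atom that hands its lone pair to C6. It reasoned that whatever pulls electron density away from N7 should make that step more demanding. The forecaster judged a hydroxy group on nitrogen to be inductively withdrawing, and it thought that the oxygen would leave N7 a poorer donor. In the forecaster's view the product with oxygen and cyano on one nitrogen would suffer from lone pair repulsion, and the transition state would inherit a part of that penalty. The forecaster therefore expected the hydrogen member to have the lower barrier. It expected the gap to be moderate, since it thought that a polarizable lone pair on an oxygen-bearing nitrogen would offset part of the effect.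

A word on conventions: barriers are counted from the minimum at the reactant end of the path; unless something else is named they are given in electronic energy, in the gas phase, at ωB97M-V/def2-TZVP//B3LYP-D3(BJ)/def2-SVP. On which member it is, the blind forecast that the hydrogen member would have the lower barrier holds: the barrier in electronic energy above the minimum at the reactant end of the path at ωB97M-V/def2-TZVP//B3LYP-D3(BJ)/def2-SVP in the gas phase for the hydroxy member, 68.9 kcal/mol, is higher than that for the hydrogen member, 63.8 kcal/mol. Put from one member to the other, the barrier in electronic energy above the minimum at the reactant end of the path at ωB97M-V/def2-TZVP//B3LYP-D3(BJ)/def2-SVP in the gas phase of the hydroxy member lies 5.1 kcal/mol above that of the hydrogen member. The blind forecast of 3.0 kcal/mol for the gap by which the hydrogen member would lie below the other, both barriers taken in electronic energy above the minimum at the reactant end of the path at ωB97M-V/def2-TZVP//B3LYP-D3(BJ)/def2-SVP in the gas phase, came out 2.1 kcal/mol too small.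

Now turn to the two transition states. You need one more convention here: bond orders are Wiberg bond orders in the IAO basis, at B3LYP-D3(BJ)/def2-SVP. The group stands on N7. How far along is the new bond to it, and how evenly do the bonds change? In the calculation, the two members are about the same in the mean share of their change in bond order that the two forming and breaking bonds have made, the share of its change in bond order that N7-C6 has made and the synchronicity, all at the transition state. The bond to ask about next is the one that lets the cyano carbon go. In the computed structures C4-C6 has covered 54% of the way to its product bond order at the transition state of the hydroxy member, and C4-C6 has covered 49% of the way to its product bond order at the transition state of the hydrogen member. As for the place on the path, the transition state is late in both members.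

Where does the step end for each? At the product side, the reaction energy in electronic energy between the minima at the two ends of the path at ωB97M-V/def2-TZVP//B3LYP-D3(BJ)/def2-SVP in the gas phase for the hydrogen member, 13.1 kcal/mol, is lower than that for the hydroxy member, 29.0 kcal/mol.

What do the barriers look like at the level of the geometries themselves? The hydroxy member has a 64.2 kcal/mol barrier in electronic energy above the minimum at the reactant end of the path at B3LYP-D3(BJ)/def2-SVP in the gas phase for the hydroxy member. The hydrogen member has a 60.0 kcal/mol barrier in electronic energy above the minimum at the reactant end of the path at B3LYP-D3(BJ)/def2-SVP in the gas phase for the hydrogen member.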